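`COC(OC)[C@@:3]1(C)[CH2:6][O:5][C:7]1=O`

Look at the drawing with me and start at C3, which carries a methyl group and a dimethoxymethyl group: `COC(OC)[C@@:3]1(C)[CH2:6][O:5][C:7]1=O>>COC(OC)[C:3](C)=[C:7]=O.[CH2:6]=[O:5]`. As drawn, from left to right, this step is a [2+2] cycloreversion of a beta-lactone to a ketene and a carbonyl compound.

What do you have on the left? One molecule, `COC(OC)[C@@:3]1(C)[CH2:6][O:5][C:7]1=O`, and it contains a four-membered ring. Which atoms make up that ring? They are C3, the methylene carbon C6, the ring oxygen O5 and the carbonyl carbon C7. Next door to C3, the dimethoxymethyl group has its two methoxy groups on one carbon, and C3 is drawn as a stereocentre. C6 carries two hydrogens, and C7 carries the carbonyl oxygen outside the ring.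

And on the right? You have two molecules, the ketene `COC(OC)[C:3](C)=[C:7]=O` and formaldehyde `[CH2:6]=[O:5]`. Which bonds are gone? Two bonds break, C3-C6 and O5-C7, and you can find them on opposite edges of the ring. Which bonds are new? No pair of atoms is joined here that was not joined on the left. Instead, C3-C7 rises to a double bond, and C6-O5 rises to a double bond. The ketene is built on C3 and C7, where C3 no longer carries a stereocentre mark. C6 and O5 are the two heavy atoms of formaldehyde.

A reaction energy here is the product side's energy less the reactant side's, taken between the separate, relaxed molecules of the two sides; the geometries, the harmonic frequencies and the energies all come from one level, B3LYP-D3(BJ)/def2-SVP in the gas phase; the class is one in which one molecule becomes two. This step's reaction energy: 40.5 kcal/mol in electronic energy, 35.0 kcal/mol with zero-point energy; the correction is -5.5 kcal/mol. Zero-point energy is what vibrations hold even at absolute zero; one molecule ends as two, so some vibrations have turned into free motion, and the product side holds less zero-point energy. Over 8,144 computed steps of every class in which one molecule becomes two (up to 24 non-hydrogen atoms), the middle one of the corrections is -3.8 kcal/mol; four in five stay between -5.0 kcal/mol and -2.4 kcal/mol; so a step of no known class is estimated by its electronic reaction energy less 3.8 kcal/mol, with 1.4 kcal/mol as the margin. In this class by itself 167 steps are counted: a median correction of -5.1 kcal/mol, with four in five from -5.8 kcal/mol to -4.6 kcal/mol; the step told here stands inside that range. The finer rule puts the reaction energy with zero-point energy of a further step of the class at its electronic reaction energy less 5.1 kcal/mol, margin 0.7 kcal/mol, as far as that range reaches from the median; what the margin covers is the correction's spread, not the error of a reaction energy. On this step, by the count of molecules alone, 40.5 kcal/mol less 3.8 kcal/mol gives 36.7 kcal/mol, 1.7 kcal/mol from the computed 35.0 kcal/mol: outside the count's margin of 1.4 kcal/mol. Worked with the class's median, 40.5 kcal/mol less 5.1 kcal/mol comes to 35.4 kcal/mol, 0.4 kcal/mol from the computed 35.0 kcal/mol, inside the class's margin of 0.7 kcal/mol; on this step the class's rule is the closer of the two.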